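Two molecules meet in `[CH2:9]=[N+:7]=[N-:1].C/[CH:3]=[CH:8]/Sc1ccccc1>>C[C@H:3]1[N:1]=[N:7][CH2:9][C@@H:8]1Sc1ccccc1`. One is a chain of three atoms, a methylene carbon C9, the central nitrogen N7 with a formal positive charge, and the terminal nitrogen N1 with a formal negative charge. The other is an alkene whose carbon C3 bears a methyl group and whose carbon C8 bears a phenylthio group, the two groups trans to one another. For the names, partner A is `[CH2:9]=[N+:7]=[N-:1]`, which bears N1, N7 and C9, and partner B is `C/[CH:3]=[CH:8]/Sc1ccccc1`, which bears C3 and C8.

Which bonds must change? C9-C8 forms and N1-C3 forms, and a five-membered ring with a nitrogen-nitrogen double bond results. The alkene bond C8-C3 drops to a single bond, and so does C9-N7.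

What would one expect of the two new bonds? The forecaster reasoned that a carbon-carbon bond forms more readily than a nitrogen-carbon bond. It reasoned that C9 is the most reactive end of the three-atom chain, so C9-C8 should be the more advanced bond and N1-C3 should be the longer contact at the saddle point.

What would one expect of the climb? The forecaster thought that a sulfur-bearing alkene would be a mismatched partner for a nucleophilic dipole. It reasoned that the methyl group on C3 would add a cost at the nitrogen end, so the barrier should sit somewhat above that of a simple alkene.

How long are the new bonds at the saddle point? The optimised structure, in which the reacting atoms form a ring of five, has lengths of 2.24 Å for C9-C8 and 2.24 Å for N1-C3 at the transition state. For the carbon-carbon contact, the forecast of 2.22 Å for C9-C8 came out 0.02 Å too short, which counts as a hit. The forecast of 2.50 Å for N1-C3 came out 0.26 Å too long.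

How far has each bond come? Here the charges are IAO charges and the bond orders are of Wiberg's kind, in the IAO basis, at B3LYP-D3(BJ)/def2-SVP. By this count C9-C8 has covered 36% of the way to its product bond order at the transition state, and N1-C3 has covered 32% of the way to its product bond order. On the question of which bond has come further, the blind forecast that C9-C8 would be further along than N1-C3 at the transition state does not hold: at the transition state, C9-C8 and N1-C3 are about equally far along. As to its place along the path, the transition state is early.

What does it cost to bend each molecule into shape? For the energies, the level is ωB97M-V/def2-TZVP//B3LYP-D3(BJ)/def2-SVP in the gas phase and the energies are given in electronic energy, unless something else is named; a barrier is counted from the separated molecules. In the calculation, the 19.6 kcal/mol of electronic energy to distort partner A, the 9.5 kcal/mol of electronic energy to distort partner B and the electronic interaction energy of -15.8 kcal/mol between them add up to the barrier of 13.3 kcal/mol in electronic energy above the separated molecules at B3LYP-D3(BJ)/def2-SVP in the gas phase.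

How high is the barrier, and where does the step end? The calculation gives a barrier in electronic energy above the separated molecules at ωB97M-V/def2-TZVP//B3LYP-D3(BJ)/def2-SVP in the gas phase that comes to 16.7 kcal/mol. Against this value, the blind forecast of 16.0 kcal/mol for the barrier in electronic energy above the separated molecules at ωB97M-V/def2-TZVP//B3LYP-D3(BJ)/def2-SVP in the gas phase came out 0.7 kcal/mol too low, which counts as a hit. The ring once closed, the step ends with a reaction energy of -37.9 kcal/mol in electronic energy between the separate, relaxed molecules of the two sides at ωB97M-V/def2-TZVP//B3LYP-D3(BJ)/def2-SVP in the gas phase.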